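`C=C[N:2]=[N+:1]=[N-:7].C[C:9](C)=[CH2:6]`

I start with the ring. Five atoms carry all the change: N2, N1, N7, C9 and C6. Three of them come from the azide `C=CN=[N+]=[N-]`, two from the alkene `C=C(C)C`. With labels the whole step is `C=C[N:2]=[N+:1]=[N-:7].C[C:9](C)=[CH2:6]>>C=C[N:2]1[N:1]=[N:7][C:9](C)(C)[CH2:6]1`.

I read off who is who. N2 is the azide nitrogen that bears the vinyl group. N1 is the central nitrogen with the formal positive charge. N7 is the terminal nitrogen with the formal negative charge. In the alkene, C9 carries the two methyl groups and C6 is the methylene end.

Now the bonds. N2-C6 forms. N7-C9 forms. That closes the ring of `C=C[N:2]1[CH2:6][C:9](C)(C)[N:7]=[N:1]1`, where the substituted carbon sits next to the nitrogen-nitrogen double bond and the methylene sits next to the vinyl-bearing nitrogen. C6-C9 drops to a single bond. N2-N1 drops to a single bond. Both formal charges are gone in the product.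

My questions are these. Does the path run in one stage or does it pause somewhere? Where on the path does the transition state lie? How high is the barrier? And how long are the two new bonds at chosen points on the way?

I need conventions before I touch any number. For the bonds, by bond order is meant the Wiberg bond order in the IAO basis. For the rest, energies are given in electronic energy at B3LYP-D3(BJ)/def2-SVP in the gas phase, unless something else is named, and a barrier is counted from the complex of the two partners.

Shape of the path comes next. In the calculation, the path has a single stage. I take that and move on.

Now I walk from the reactant end. I pick a point on the climb and look at the two gaps, N2 to C6 and N7 to C9. There, 24% into the stretch of the path in which the bonds change, the electronic energy at B3LYP-D3(BJ)/def2-SVP in the gas phase stands at 17.5 kcal/mol above the complex of the two partners; N2-C6 is 2.34 Å long (bond order 0.15), N7-C9 is 2.37 Å long (0.16).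

What to look at next is the top. As for its place, the transition state comes at 43% of the stretch of the path in which the bonds change. On the character of that point, judged by how far the bond changes have come, the transition state is early.

Then the height. The path's own top corresponds to a barrier in electronic energy above the complex of the two partners at B3LYP-D3(BJ)/def2-SVP in the gas phase that comes to 20.1 kcal/mol. A single-point energy on the same geometries yields a barrier in electronic energy above the complex of the two partners at ωB97M-V/def2-TZVP//B3LYP-D3(BJ)/def2-SVP in the gas phase that comes to 25.5 kcal/mol.

Each new bond has a marker of its own on the path. For the methylene end, N2-C6 reaches half of its change at 57% of the stretch of the path in which the bonds change. For the substituted carbon, N7-C9 reaches half of its change at 54% of that stretch.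

One thing remains: the product end of the stretch. I look again at the same two contacts and at the energy against the complex. Here, 97% into the stretch of the path in which the bonds change, the electronic energy at B3LYP-D3(BJ)/def2-SVP in the gas phase stands at 11.8 kcal/mol below the complex of the two partners; N2-C6 is 1.61 Å long (bond order 0.90), N7-C9 is 1.58 Å long (0.90).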